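How far along its path does the saddle point of this step lie, and does that go with the other steps of its class?

Take the reaction with labels on its reacting atoms: `C[C@H:7]1[CH:6]=[C:5](C2CC2)[CH2:1][C:3]1=[O:2]>>C/[CH:7]=[CH:6]\[C:5](C1CC1)=[CH2:1].[C-:3]#[O+:2]`. Begin with the groups. The carbonyl carbon C3 carries O2 and has two ring neighbours, C7 and C1. C7 bears a methyl group and one hydrogen, and it is a stereocentre. C1 is a methylene carbon with two hydrogens. Next to C1 stands C5, which bears the cyclopropyl group. Next to C7 stands C6, which bears one hydrogen. C5 and C6 are joined by the double bond of the ring. Count round from C3 through C1, C5, C6 and C7 and back to C3, and you have a ring of five carbons. The cyclopropyl group is a separate ring of three carbons, and it appears unchanged on both sides of the arrow.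

As drawn, from left to right, this step is a cheletropic loss of carbon monoxide from a cyclic ketone to a diene.

Now follow the bonds, one by one. Two bonds break: C7-C3 and C1-C3. These are the two bonds that hold C3 in the ring, and with both gone C3 departs with O2 as `[C-:3]#[O+:2]`. That molecule is drawn with a triple bond between C3 and O2, with a formal negative charge on C3 and a formal positive charge on O2. The four carbons left behind, C7, C6, C5 and C1, form an open chain, the diene `[CH2:1]=[C:5](/[CH:6]=[CH:7]\C)C1CC1`. C7-C6 rises to a double bond. C5-C1 rises to a double bond. C6-C5 drops to a single bond. In the diene, C1 is a methylene end, and C7 at the other end carries its methyl group and its hydrogen. C5 keeps the cyclopropyl group at an inner position of the chain. The new double bond at C7 is drawn cis, and C7 is no longer a stereocentre. No hydrogen moves: C1, C6 and C7 hold the same hydrogens on both sides of the arrow. Every atom of the reactant reappears in one of the two products.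

How high is the climb, and how far have the two breaking bonds come at the saddle point?

At B3LYP-D3(BJ)/def2-SVP in the gas phase: electronic energies, counted from the minimum at the reactant end of the path; a bond's progress is the share made of its change in Wiberg bond order between the path's two ends. 57.1 kcal/mol is the barrier, +28.9 kcal/mol the reaction energy. At the saddle point C7-C3 measures 2.10 Å (bond order 0.40) and C1-C3 measures 2.17 Å (bond order 0.38). 59%: so far, on the mean, the two breaking bonds have come at the saddle point; over 389 steps of the class, computed alike, the median is 58%, and the middle eight tenths run from 56% to 60%: this step lies at the upper edge of that span, within a point of its end. Halved at the median of their reaction energies, +28.9 kcal/mol, these steps show a median of 57% at the saddle points of the less uphill half and of 58% in the other half: within a point of each other: in this class the two halves do not part; this step is of the less uphill half. Its class beside two others computed alike, in the order of their median reaction energies; each gives that median and the median of how far the bonds have come at the saddle points: 258 steps of the kind a 1,3-dipolar cycloaddition of a nitrone to an alkyne: -43.2 kcal/mol, 31%; 64 steps of the kind a 1,3-dipolar cycloaddition of a diazo compound to a thiocarbonyl group: -21.1 kcal/mol, 32%; this step's own class, 389 steps: +28.9 kcal/mol, 58%. A next step of this step's class has 2 points to allow for around the class's median: eight of ten or more of its steps keep within that.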